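Where between its two ends does the transition state of this step lie? We put the step on the board: `CC(=O)/[CH:4]=[N+:6](\C)[CH2-:5].CC(=O)O[CH:2]=[CH2:8]>>CC(=O)O[C@H:2]1[CH2:5][N:6](C)[C@@H:4](C(C)=O)[CH2:8]1`. As drawn, from left to right, this step is a 1,3-dipolar cycloaddition of an azomethine ylide to an alkene. Partner A is `[CH2-:5]/[N+:6](C)=[CH:4]/C(C)=O`, which bears C4, C5 and N6, and partner B is `[CH2:8]=[CH:2]OC(C)=O`, which bears C2 and C8.

Let us read the drawing slowly. On partner A, C4 carries the acetyl group, N6 carries a methyl group, and C5 is a methylene end. On partner B, C2 carries the acetoxy group and C8 is a methylene end. Two bonds form, C4-C8 and C5-C2, and C8-C2 and C4-N6 each drop to a single bond. Each new bond joins a methylene end of one partner to a substituted carbon of the other. The product ring as drawn has five atoms: C2, C5, N6, C4 and C8.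

Now we go to the saddle point, which in this calculation is endo, with the carbonyl of the acetyl group on C4 s-cis to the C4-N6 bond. How long are the two new bonds there? The optimised structure has lengths of 2.45 Å for C4-C8 and 2.23 Å for C5-C2 at the transition state. In the product we find C4-C8 measuring 1.54 Å at the product end of the path and C5-C2 measuring 1.55 Å.

We turn from lengths to bonding: by bond order is meant the Wiberg bond order in the IAO basis, by charge the IAO charge, at B3LYP-D3(BJ)/def2-SVP. How far has each new bond come? C4-C8 stands at 26% of its change in bond order at the transition state, and C5-C2 stands at 34% of its change in bond order. The two forming bonds have made 30% of their change in bond order on average, with a synchronicity of 0.86 at the transition state. What about the bonds that are already there at the start? Here we read a C8-C2 bond order of 1.56 at the transition state and a C5-N6 bond order of 1.35. That brings us back to our opening question: this is an early transition state, and the path runs in one stage.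

Which partner gives electrons on the way there? Partner A has given up 0.10 e of charge at the transition state, and partner B has taken up 0.10 e of charge at the transition state.

Now we come to the energies. The setting, unless another is named: electronic energy, ωB97M-V/def2-TZVP//B3LYP-D3(BJ)/def2-SVP, the gas phase, with a barrier measured from the separated molecules. What does it cost to bend each partner into shape? The electronic distortion energy of partner B at B3LYP-D3(BJ)/def2-SVP in the gas phase, 7.7 kcal/mol, is smaller than that of partner A, 10.1 kcal/mol. What do the two bent partners get back from each other? The calculation places an electronic interaction energy of -17.8 kcal/mol between the two distorted partners at the transition state at B3LYP-D3(BJ)/def2-SVP in the gas phase against that cost.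

How high is the barrier, then? The step has a 3.5 kcal/mol barrier above the separated molecules, in electronic energy at ωB97M-V/def2-TZVP//B3LYP-D3(BJ)/def2-SVP in the gas phase. And where does it end? It closes with a -62.8 kcal/mol reaction energy between the separate, relaxed molecules of the two sides, in electronic energy at ωB97M-V/def2-TZVP//B3LYP-D3(BJ)/def2-SVP in the gas phase.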